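The question is which bonds change in the step `[CH3:1][OH:8].C[C:7](C)=[N:4]c1ccccc1Cl>>[CH2:1]=[O:8].C[CH:7](C)[NH:4]c1ccccc1Cl`, where its transition state lies and how high its barrier is.

C1 carries O8 and three hydrogens, one of them H1, and O8 carries H8. C7 carries two methyl groups and is double-bonded to N4. N4 carries a phenyl ring with a chlorine ortho to N4. On the other side of the arrow the former H1 sits on C7 and the former H8 sits on N4. So H1-C1 and O8-H8 break, and H1-C7 and H8-N4 form. C1-O8 rises to a double bond and C7-N4 drops to a single bond.

As drawn, from left to right, this step is an uncatalysed transfer of two hydrogens from an alcohol to an imine.

The forecaster reasoned that O8-H8 would break cheaply, helped by the lone pair on N4. It expected the move of H1 from C1 to C7 to be the hard part, since the two methyl groups on C7 should make that carbon a weaker hydride acceptor. It reasoned that O8-H8 should change before H1-C1. The forecaster pictured one transition state with two stages of bond reorganization along the path. It reasoned that the hydride-like transfer should be intrinsically slow, and it guessed a barrier on those grounds. The forecaster judged the overall reaction to be roughly balanced, so the transition state should sit near the middle of the path.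

Now to the calculation. What follows is electronic energy at B3LYP-D3(BJ)/def2-SVP in the gas phase wherever nothing else is named, with each barrier counted from the complex of the two partners. Bond orders are Wiberg bond orders in the IAO basis.

Look at H8 between O8 and N4 and at H1 between C1 and C7: at 1% of the stretch of the path in which the bonds change the electronic energy at B3LYP-D3(BJ)/def2-SVP in the gas phase is 9.3 kcal/mol above the complex of the two partners, with H1-C7 at 2.00 Å (bond order 0.03), H8-N4 at 1.64 Å (0.15), H1-C1 at 1.10 Å (0.92), O8-H8 at 0.99 Å (0.73).

Where does the transition state lie? The transition state lies at 39% of the stretch of the path in which the bonds change. What do H1 and H8 look like there? At 39% of the stretch of the path in which the bonds change the electronic energy at B3LYP-D3(BJ)/def2-SVP in the gas phase is 31.4 kcal/mol above the complex of the two partners, with H1-C7 at 1.51 Å (bond order 0.33), H8-N4 at 1.11 Å (0.65), H1-C1 at 1.27 Å (0.59), O8-H8 at 1.45 Å (0.23). The blind forecast that the transition state would be central holds: judged by how far the bond changes have come at the transition state, 54% on average (under 40% early, over 60% late), the transition state is central; the per cent of the stretch says where it lies on the way, which is another measure.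

How high is the barrier? The calculation arrives at a barrier of 38.7 kcal/mol in electronic energy above the complex of the two partners at ωB97M-V/def2-TZVP//B3LYP-D3(BJ)/def2-SVP in the gas phase. The path itself gives a barrier of 31.4 kcal/mol in electronic energy above the complex of the two partners at B3LYP-D3(BJ)/def2-SVP in the gas phase. The blind forecast of 45.0 kcal/mol for the barrier in electronic energy above the complex of the two partners at B3LYP-D3(BJ)/def2-SVP in the gas phase lies 13.6 kcal/mol over the calculated value.

Do the bonds change together or one after the other? The blind forecast that O8-H8 would change before H1-C1 along the path has the numbers leaning in its favour: they put O8-H8 ahead, though not by enough on every measure for a firm call. On the oxygen side, O8-H8 is half changed at 31% of the stretch of the path in which the bonds change; on the carbon side, H1-C1 is half changed at 44% of that stretch. O8-H8 is further along than H1-C1 at the transition state. The shape of the path: the blind forecast that the path would run in two stages does not hold: the path has a single stage.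

Then turn to the former H1 on C7 and the former H8 on N4: at 77% of the stretch of the path in which the bonds change the electronic energy at B3LYP-D3(BJ)/def2-SVP in the gas phase is 17.7 kcal/mol above the complex of the two partners, with H1-C7 at 1.13 Å (bond order 0.81), H8-N4 at 1.02 Å (0.85), H1-C1 at 1.75 Å (0.11), O8-H8 at 1.85 Å (0.05). At 77% of that stretch the path is not yet at its end: the energy there lies 7.5 kcal/mol above the minimum at the product end of the path. The calculation gives a reaction energy of 10.2 kcal/mol in electronic energy between the minima at the two ends of the path at B3LYP-D3(BJ)/def2-SVP in the gas phase.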